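Start at the reactant end of the path and trust nothing but the drawing: `COC[NH2+:6][BH3-:9].C/[N:7]=[CH:4]/C1CC1>>COC[NH:6][BH2:9].C[NH:7][CH2:4]C1CC1`. The step drawn here, read from left to right, is a transfer of two hydrogens from an amine borane to an imine. On the left stand two molecules. In `COC[NH2+:6][BH3-:9]`, N6 carries H6, a second hydrogen, a methoxymethyl group and the boron atom B9; B9 carries H9 and two further hydrogens. The drawing gives N6 a formal positive charge and B9 a formal negative charge. In `C/[N:7]=[CH:4]/C1CC1`, N7 and C4 share a double bond; N7 carries a methyl group, and C4 carries a hydrogen and a three-membered carbon ring.

Read the labels with care. H6 leaves one nitrogen for another, N6 for N7. H9 leaves boron for carbon, B9 for C4. As drawn, H6-N7 forms, H9-C4 forms, H6-N6 breaks and B9-H9 breaks, and C4-N7 drops to a single bond. On the right, N6 and B9 stay joined. The oxygen of the methoxymethyl group and the ring carbons carry no label, and no drawn bond to them changes. The drawing alone says nothing of heights or distances along the way, and a sceptic wants both.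

Numbers need their terms, stated once. The setting, unless another is named: electronic energy, B3LYP-D3(BJ)/def2-SVP, the gas phase, with a barrier measured from the complex of the two partners. The bond orders are of Wiberg's kind, in the IAO basis.

Where do H6 and H9 stand at the reactant side of the path, and at what energy? The point at 2% of the stretch of the path in which the bonds change has an electronic energy at B3LYP-D3(BJ)/def2-SVP in the gas phase of 11.1 kcal/mol above the complex of the two partners, with 1.64 Å for H6-N7 (bond order 0.16), 2.10 Å for H9-C4 (0.04), 1.06 Å for H6-N6 (0.73), 1.22 Å for B9-H9 (0.92).

Where does the transition state lie? The transition state is reached at 38% of the stretch of the path in which the bonds change. How high does it stand? The calculation finds a barrier of 20.4 kcal/mol at B3LYP-D3(BJ)/def2-SVP in the gas phase, in electronic energy, above the complex of the two partners. Beside it stands a barrier of 23.9 kcal/mol at ωB97M-V/def2-TZVP//B3LYP-D3(BJ)/def2-SVP in the gas phase, in electronic energy, above the complex of the two partners. How far have the bond changes come there? Judged by how far the bond changes have come at the transition state, 37% on average (under 40% early, over 60% late), the transition state is early; the per cent of the stretch says where it lies on the way, which is another measure. The path runs in one stage.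

What do N6 and N7 hold of H6, and B9 and C4 of H9, further on the path? The point at 49% of the stretch of the path in which the bonds change has an electronic energy at B3LYP-D3(BJ)/def2-SVP in the gas phase of 16.0 kcal/mol above the complex of the two partners, with 1.08 Å for H6-N7 (bond order 0.70), 1.51 Å for H9-C4 (0.42), 1.56 Å for H6-N6 (0.20), 1.44 Å for B9-H9 (0.49).

The path goes on beyond the point at 49% of that stretch: the energy there is still 31.9 kcal/mol above the minimum at the product end of the path. The calculation gives a -15.9 kcal/mol reaction energy at B3LYP-D3(BJ)/def2-SVP in the gas phase, in electronic energy, between the minima at the two ends of the path.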